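When `[S-][N+]#Cc1ccccc1` meets `CC#CCO`, which end of the triple bond goes to sulfur, and how high is the barrier each way?

Let us take this slowly and begin with the drawings. In `c1ccc([C:8]#[N+:6][S-:2])cc1` three atoms form a chain. S2 stands at one end with its negative charge and bears no substituent, N6 stands in the middle with the positive charge, and C8 stands at the other end and bears the phenyl ring. In `C[C:7]#[C:1]CO` the triple bond joins C7, which bears a methyl group, to C1, which bears a hydroxymethyl group. Both ends of the chain must bond to the alkyne. The product drawn on either side holds a five-membered ring.

There are two ways to pair these atoms, and both begin from the same two molecules. Path 1 is `c1ccc([C:8]#[N+:6][S-:2])cc1.C[C:7]#[C:1]CO>>C[c:7]1[c:8](-c2ccccc2)[n:6][s:2][c:1]1CO`. Here C8-C7 forms and S2-C1 forms, giving `Cc1c(-c2ccccc2)nsc1CO`, with the methyl group next to the phenyl-bearing carbon. Path 2 is `c1ccc([C:8]#[N+:6][S-:2])cc1.C[C:7]#[C:1]CO>>C[c:7]1[s:2][n:6][c:8](-c2ccccc2)[c:1]1CO`. Here C8-C1 forms and S2-C7 forms, giving `Cc1snc(-c2ccccc2)c1CO`, with the hydroxymethyl group next to the phenyl-bearing carbon. So each alkyne carbon simply changes partner from one path to the other.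

What might one guess from the structures alone? The forecaster reasoned that the two groups on the alkyne would differ only weakly. It reasoned that the hydroxymethyl group would pull mildly on C1 and would leave C7 slightly richer in electrons, a ranking that is probably mistaken, since such a pull tends to draw the triple bond's electrons toward C1 and away from C7. It reasoned that S2 would be the nucleophilic end and that C8 would be the electrophilic end. It reasoned that S2 would pair best with the carbon it took to be poorer and that C8 would pair best with the one it took to be richer. It argued that the phenyl ring on C8 would sit better near the small methyl group than near the hydroxymethyl group. The forecaster expected that path 1 would have the lower barrier.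

Now the barriers. Unless something else is named, barriers are counted from the separated molecules and given in electronic energy, in the gas phase, at ωB97M-V/def2-TZVP//B3LYP-D3(BJ)/def2-SVP. The blind forecast that path 1 would have the lower barrier does not hold: the barrier in electronic energy above the separated molecules at ωB97M-V/def2-TZVP//B3LYP-D3(BJ)/def2-SVP in the gas phase on path 1, 12.5 kcal/mol, and that on path 2, 12.7 kcal/mol, are about the same.

Look next at the gap itself: the barrier in electronic energy above the separated molecules at ωB97M-V/def2-TZVP//B3LYP-D3(BJ)/def2-SVP in the gas phase of path 2 and that of path 1 lie 0.2 kcal/mol apart, which counts as about the same. Path 1 and path 2 lie too close to name a winner.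

Now we can open up the transition states and look inside them. By bond order is meant the Wiberg bond order in the IAO basis, by charge the IAO charge, at B3LYP-D3(BJ)/def2-SVP. As for position along the reaction coordinate, the transition state is early in both paths. Turning to the forming bonds, S2-C1 and C8-C7 are about equally far along at the transition state of path 1, and S2-C7 and C8-C1 are about equally far along at the transition state of path 2. The two paths are about the same in the mean share of their change in bond order that the two forming bonds have made, the charge on C8, the charge on S2 and the synchronicity, all at the transition state.

The two alkyne carbons are worth reading path by path. The calculation finds a charge of -0.09 e on C7 at the transition state of path 1 beside a charge of -0.07 e on C1. The other orientation has a charge of -0.13 e on C1 at the transition state of path 2 beside a charge of -0.03 e on C7.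

Then come the two products, each with its five-membered ring closed. The reaction energy in electronic energy between the separate, relaxed molecules of the two sides at ωB97M-V/def2-TZVP//B3LYP-D3(BJ)/def2-SVP in the gas phase on path 1, -83.1 kcal/mol, is higher than that on path 2, -84.4 kcal/mol.

One more look at the barriers remains, this time at the level of the geometries themselves. The barrier in electronic energy above the separated molecules at B3LYP-D3(BJ)/def2-SVP in the gas phase on path 1, 8.9 kcal/mol, and that on path 2, 9.0 kcal/mol, are about the same.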